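Read for the bonds to be made and broken, the reaction is `C1CC1[N+:2](=[CH2:8])[O-:1].COC[N:4]=[CH2:6]>>COC[N:4]1[O:1][N:2](C2CC2)[CH2:8][CH2:6]1`. As drawn, from left to right, this step is a 1,3-dipolar cycloaddition of a nitrone to an imine. This way round is one of two ways in which these two partners could add; calculation alone does not settle which way such partners take in an experiment. Two bonds have to be made: C8-C6 forms, joining the methylene carbon of the nitrone to the methylene carbon of the imine, and O1-N4 forms, joining the nitrone oxygen to the imine nitrogen. The breaking lies inside two double bonds: C8-N2 drops to a single bond, and C6-N4 drops to a single bond. In the nitrone, N2 bears the positive charge and three neighbours: O1, which bears the negative charge, C8, and a cyclopropyl group. In the imine, N4 bears a methoxymethyl group and has C6 as its other neighbour. C8 and C6 each carry two hydrogens and no other group. The product is a neutral five-membered ring with O1 between N2 and N4. No structure was relaxed in a solvent model: each such model acts on the gas-phase geometries as they are; all barriers rest on electronic energies from B3LYP-D3(BJ)/def2-SVP; every barrier is taken from the separated molecules. The transition state computed for this step is the endo one. This step has a barrier of 18.1 kcal/mol in the gas phase and one of 18.3 kcal/mol in a conductor-like polarizable continuum model of toluene; that makes a shift of +0.2 kcal/mol. Taking the 63 counted steps of the class together, the shift of the barrier has +1.9 kcal/mol as its median and +1.2 kcal/mol to +2.5 kcal/mol as the span of eight in ten; this step is not one of the counted; it lies below that span; like most steps that carry a note of their own, this step was left out of the count. For a further step that belongs to this class, add 1.9 kcal/mol to its barrier in the gas phase to estimate the one in the conductor-like model of toluene; that estimate has a margin of 0.7 kcal/mol, the span's greatest distance from the median; the margin is as wide as the shift scatters in the class and says nothing of a model's accuracy. This step's barrier by the rule is 18.1 kcal/mol plus 1.9 kcal/mol, which is 20.0 kcal/mol, beside 18.3 kcal/mol computed in the conductor-like model of toluene, so that 1.7 kcal/mol lies between the two, outside the margin; with nothing added the gap would be 0.2 kcal/mol: on this step the rule does worse than leaving the barrier as it is.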